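At the reactant end of the path, before any bond has started to change, all the atoms belong to one molecule, `O=[C:9]1[O:8][C@H:7]2[CH:6]=[CH:11][C@:4]1(F)[C:3](c1ccccn1)=[CH:1]2`, and the step as drawn is `O=[C:9]1[O:8][C@H:7]2[CH:6]=[CH:11][C@:4]1(F)[C:3](c1ccccn1)=[CH:1]2>>O=[C:9]=[O:8].F[c:4]1[cH:11][cH:6][cH:7][cH:1][c:3]1-c1ccccn1`. As drawn, from left to right, this step is a retro-Diels-Alder loss of carbon dioxide from the bicyclic adduct of a 2-pyrone and an alkyne.

What is joined to what in this adduct? C4 and C7 are the two bridgehead carbons, and three bridges of two atoms each run between them. One bridge is made of C9 and O8: C4 is bonded to the carbonyl carbon C9, C9 to the ring oxygen O8, and O8 to C7. Another is the double bond between C11 and C6, with C11 on C4 and C6 on C7. A third is the double bond between C3 and C1, with C3 on C4 and C1 on C7. Any two bridges close a six-membered ring, which gives three such rings.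

What stands on the atoms that react? C4 carries a fluorine atom and no hydrogen: its four bonds go to fluorine, C9, C11 and C3. C7 carries a hydrogen, and its other three bonds go to O8, C6 and C1. C9 carries the carbonyl oxygen. Right next to C4, C3 bears a pyridine ring, joined through the ring carbon beside the ring nitrogen. C1, C6 and C11 each carry one hydrogen.

Which bonds must go? Two bonds break, C4-C9 and C7-O8, one at each end of the bridge of C9 and O8. Between separate atoms no new bond forms in this step. The bridge leaves as a unit with its carbonyl oxygen, and that unit is carbon dioxide, `O=[C:9]=[O:8]`. In it, O8-C9 rises to a double bond.

What becomes of the six carbons left behind? C4, C11, C6, C7, C1 and C3 already form a ring in the adduct, and this ring is the benzene ring of `F[c:4]1[cH:11][cH:6][cH:7][cH:1][c:3]1-c1ccccn1`. C4-C11, C4-C3, C6-C7 and C7-C1 gain double-bond character. C11-C6 and C3-C1, drawn double in the adduct, end up as bonds of that benzene ring. The fluorine atom stays on C4 and the pyridine ring on C3, neighbours on the new benzene ring, and C7 keeps its hydrogen.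

Counted from the minimum at the reactant end of the path, the energies are electronic, at B3LYP-D3(BJ)/def2-SVP in the gas phase; how far a bond has come is measured by the share made of its change in Wiberg bond order from end to end of the path. 12.4 kcal/mol up to the saddle point, -56.1 kcal/mol from end to end of the path. The saddle point has C4-C9 at 1.74 Å (bond order 0.64) and C7-O8 at 1.91 Å (bond order 0.46).

On the mean the two breaking bonds have come 37% of their way at the saddle point; the 372 steps of its class computed alike show a median of 39%, eight of ten between 36% and 41%: this step lies at the lower edge of that span, within a point of its end. Halved at the median of their reaction energies, -53.4 kcal/mol, these steps show a median of 39% at the saddle points of the more downhill half and of 39% in the other half: within a point of each other: in this class the two halves do not part; this step is of the more downhill half. Beside two other classes computed alike, from the most downhill on, each with its median reaction energy and the median of how far the bonds have come at its saddle points: this step's class, 372 steps: -53.4 kcal/mol, 39%; a [3,3]-sigmatropic rearrangement of an allylic cyanate or thiocyanate to an isocyanate or isothiocyanate, 168 steps: -29.7 kcal/mol, 38%; a loss of carbon dioxide from a 1,3,4-oxathiazol-2-one to a nitrile sulfide, 237 steps: +8.3 kcal/mol, 62%.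

Of every 100 steps of this step's class 0 have the bond in C4-C9's place further along at the saddle point, 83 the one in C7-O8's place, and in 17 the two are level or no call can be made; in this step C7-O8 is the further along. On a next step of this step's class allow for 3 points to either side of the class's median: eight of ten or more of its steps lie within that.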